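`COc1cccc(-c2cn[c:4]([N:8]=[N+:9]=[N-:5])[n:7]c2)c1`

Nothing here is taken on trust except the drawing, so start with the drawing. C4 is a carbon of a six-membered ring that holds two nitrogens, and both of them are bonded directly to C4. Only one of these, N7, carries a label in the step; the other stands outside the changing bonds. C4 also carries the azide chain: N8 on the carbon, N9 in the middle with a formal positive charge, N5 at the free end with a formal negative charge. The ring carbon opposite C4 bears a methoxyphenyl group. The step as drawn is `COc1cccc(-c2cn[c:4]([N:8]=[N+:9]=[N-:5])[n:7]c2)c1>>COc1cccc(-c2cn[c:4]3[n:8][n:9][n:5][n:7]3c2)c1`. The step drawn here, read from left to right, is an azide-tetrazole ring closure.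

Walk from N7 to N5 along the drawn bonds: N7 to C4, C4 to N8, N8 to N9, N9 to N5. That is four bonds, so one further bond between N5 and N7 makes a ring. N7-N5 is the one bond that forms, and the drawing shows none that breaks. The product holds a five-membered ring of four nitrogens and one carbon, fused to the six-membered ring. The charges are IAO charges and the bond orders are of Wiberg's kind, in the IAO basis. In those terms the calculation also lists C4-N8 and N9-N5 among the bonds that change, both in order alone.

Any energy needs its terms: the level is B3LYP-D3(BJ)/def2-SVP in the gas phase and the energies are given in electronic energy, unless something else is named; a barrier is counted from the minimum at the reactant end of the path. How far apart are N7 and N5 near the start of the stretch in which the bonds change? At 3% of the stretch of the path in which the bonds change the electronic energy at B3LYP-D3(BJ)/def2-SVP in the gas phase is 17.4 kcal/mol above the minimum at the reactant end of the path, with N7-N5 at 2.39 Å (bond order 0.09).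

Where, then, does the transition state lie? The transition state lies at 48% of the stretch of the path in which the bonds change. Is that early or late, going by the bonds? Judged by how far the bond changes have come, the transition state is early. And how high is the climb to that saddle point? The climb comes out as a 24.7 kcal/mol barrier in electronic energy above the minimum at the reactant end of the path at B3LYP-D3(BJ)/def2-SVP in the gas phase. Beside it stands a 23.9 kcal/mol barrier in electronic energy above the minimum at the reactant end of the path at ωB97M-V/def2-TZVP//B3LYP-D3(BJ)/def2-SVP in the gas phase.

Can N7-N5 be called a bond yet at the next point worth checking? At 50% of the stretch of the path in which the bonds change the electronic energy at B3LYP-D3(BJ)/def2-SVP in the gas phase is 24.7 kcal/mol above the minimum at the reactant end of the path, with N7-N5 at 1.93 Å (bond order 0.49). The point at 50% of that stretch is not the path's end: its energy stands 18.8 kcal/mol above the minimum at the product end of the path. The step as a whole has a reaction energy in electronic energy between the minima at the two ends of the path at B3LYP-D3(BJ)/def2-SVP in the gas phase that comes to 5.9 kcal/mol.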